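A: The forecaster saw the structures, the list of bonds that change, the level and the medium. It saw none of the numbers of the calculation.

B: Then start with the drawing.

A: The step is `[H]/N=[CH:8]\[CH2:6][CH2:7][NH:9]C>>[CH2:6]=[CH2:7].[H]/N=[CH:8]\[NH:9]C`. Read from left to right, N9 forms a new bond to C8, C6-C8 and C7-N9 break, and C7-C6 rises to a double bond. C6 and C7 leave as ethylene, and C8 stays attached to both nitrogens.

B: What height did that suggest for the barrier?

A: The forecaster reasoned that a four-membered arrangement of C8, C6, C7 and N9 would carry a penalty in energy. It argued that the orbitals could not align well for this exchange of bonds. The forecaster thought that polarity should temper the penalty. It reasoned that the lone pair on N9 could attack the electrophilic carbon C8. The forecaster concluded that these two influences should fix its figure for the barrier.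

B: And the geometry of the saddle point?

A: The forecaster expected C6-C8 to be stretched beyond a normal single bond. It reasoned that N9-C8 should be comparably long and slightly the shorter of the two, because the attack of nitrogen should lead the motion. The forecaster inferred from these intermediate lengths that the transition state should be central.

B: Now the calculation. Energies need a convention.

A: Here energies are given in electronic energy at B3LYP-D3(BJ)/def2-SVP in the gas phase, unless something else is named, and a barrier is counted from the minimum at the reactant end of the path. The step carries a reaction energy of 9.0 kcal/mol in electronic energy between the minima at the two ends of the path at B3LYP-D3(BJ)/def2-SVP in the gas phase.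

B: How high is the climb?

A: One method arrives at a barrier of 73.3 kcal/mol in electronic energy above the minimum at the reactant end of the path at ωB97M-V/def2-TZVP//B3LYP-D3(BJ)/def2-SVP in the gas phase. A second method yields a barrier of 72.1 kcal/mol in electronic energy above the minimum at the reactant end of the path at M06-2X/def2-TZVP//B3LYP-D3(BJ)/def2-SVP in the gas phase. The method of the geometries has a barrier of 71.1 kcal/mol in electronic energy above the minimum at the reactant end of the path at B3LYP-D3(BJ)/def2-SVP in the gas phase. The blind forecast of 55.0 kcal/mol for the barrier in electronic energy above the minimum at the reactant end of the path at B3LYP-D3(BJ)/def2-SVP in the gas phase lies 16.1 kcal/mol under the calculated value.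

B: Take the new bond.

A: The optimised product has N9-C8 measuring 1.37 Å at the product end of the path. The saddle point has N9-C8 measuring 1.54 Å at the transition state. The forecast of 2.05 Å for N9-C8 is 0.51 Å longer than the calculated value.

B: The breaking carbon-carbon bond?

A: The path starts with C6-C8 measuring 1.51 Å at the reactant end of the path, and the saddle point has C6-C8 measuring 2.23 Å at the transition state. The forecast of 2.15 Å for C6-C8 is 0.08 Å shorter than the calculated value and counts as a hit.

B: And the bond from C7 to nitrogen?

A: On the reactant side stands C7-N9 measuring 1.45 Å at the reactant end of the path, and the saddle point carries C7-N9 measuring 1.72 Å at the transition state.

B: What do the electrons show?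

A: For those, the charges are IAO charges and the bond orders are of Wiberg's kind, in the IAO basis. The reactant side has N9 with a charge of -0.39 e at the reactant end of the path and C6 with a charge of -0.27 e. The saddle point has N9 with a charge of -0.19 e at the transition state and C6 with a charge of -0.52 e. Its bonds appear as N9-C8 with a bond order of 0.84, C6-C8 with a bond order of 0.33 and C7-N9 with a bond order of 0.64. The bond between the two methylene carbons stands as C7-C6 with a bond order of 1.25.

B: How far has each bond travelled?

A: N9-C8 has covered 71% of the way to its product bond order, C6-C8 has covered 67% of the way to its product bond order, and C7-N9 has covered 38% of the way to its product bond order. On average the three forming and breaking bonds stand at 58% of their change in bond order.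

B: So where on the path does the saddle point stand?

A: The blind forecast that the transition state would be central holds: the saddle point is central.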